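How far does the barrier of this step move between two kinds of calculation, and what do I allow for on a next step of its class?

Begin with the groups at the reacting atoms, as drawn in `O=c1o[cH:8][cH:7][cH:6][cH:1]1.CCS[CH:5]=[CH2:9]>>CCS[C@@H:5]1[C@H:1]2C(=O)O[C@H:8]([CH:7]=[CH:6]2)[CH2:9]1`.

As drawn, from left to right, this step is a Diels-Alder reaction of a 2-pyrone with an alkene.

The pyrone `O=c1o[cH:8][cH:7][cH:6][cH:1]1` is a six-membered ring of five carbons and one oxygen. Its ring carbonyl carbon stands next to C1, and its ring oxygen stands next to C8. C1, C6, C7 and C8 each carry one hydrogen; C1-C6 and C7-C8 are drawn double, and C6-C7 is drawn single. The alkene `CCS[CH:5]=[CH2:9]` has two carbons: C5 bears one hydrogen and a sulfur that carries an ethyl group, and C9 is a methylene end.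

Two bonds form, C1-C5 and C8-C9. C1-C6, C7-C8 and C5-C9 each drop to a single bond, and C6-C7 rises to a double bond. New in the product `CCS[C@H:5]1[CH2:9][C@H:8]2[CH:7]=[CH:6][C@@H:1]1C(=O)O2` is a six-membered carbon ring, C1, C5, C9, C8, C7, C6, and the carbonyl carbon and ring oxygen now bridge C1 and C8.

Geometries from B3LYP-D3(BJ)/def2-SVP; on them electronic energies in the gas phase, barriers from the separated molecules.

13.2 kcal/mol at B3LYP-D3(BJ)/def2-SVP, 16.4 kcal/mol at B3LYP-D3(BJ)/def2-TZVP: this step's barrier moves by +3.2 kcal/mol between the two.

Eight of ten of the 180 steps of its class computed alike show a move between +4.0 kcal/mol and +6.1 kcal/mol, with a median of +4.8 kcal/mol: this step lies under the lower end of that span.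

Take the barrier at B3LYP-D3(BJ)/def2-SVP of a next step computed alike and add the median of its class; the barrier at B3LYP-D3(BJ)/def2-TZVP should lie within 1.3 kcal/mol of that: eight of ten or more of the counted steps lay inside.

Taken as it is, this step's barrier at B3LYP-D3(BJ)/def2-SVP misses the one at B3LYP-D3(BJ)/def2-TZVP by 3.2 kcal/mol; once the median is added the distance is 1.6 kcal/mol (the sum: 18.0 kcal/mol): outside the allowance.

This step is one of the 180 steps counted.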